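`N#Cc1ccc([N:2]=[N+:5]=[N-:6])cc1.CS(=O)(=O)[C:3](C)=[CH2:9]`

Note to self, so I can redo this one from the structures alone. The forecaster thought of the azide as the dipole on seeing the two structures, with N2 and N6 as its two ends. The step as drawn: `N#Cc1ccc([N:2]=[N+:5]=[N-:6])cc1.CS(=O)(=O)[C:3](C)=[CH2:9]>>CS(=O)(=O)[C@:3]1(C)[N:2](c2ccc(C#N)cc2)[N:5]=[N:6][CH2:9]1`. As drawn, from left to right, this step is a 1,3-dipolar cycloaddition of an azide to an alkene. Partner A is `N#Cc1ccc([N:2]=[N+:5]=[N-:6])cc1`, which bears N2, N5 and N6, and partner B is `[CH2:9]=[C:3](C)S(C)(=O)=O`, which bears C3 and C9.

First, what the drawing gives. N2 carries the aryl ring with its para cyano group, N5 sits in the middle of the azide, and N6 is the terminal nitrogen. C3 carries a methyl group and the methylsulfonyl group, and C9 is the methylene end. N2-C3 and N6-C9 form, so the product holds a five-membered ring. C3-C9 and N2-N5 each drop to a single bond, and N5-N6 is drawn double on both sides.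

Now the reasoning from the structures. The forecaster mistakenly reasoned that the sulfonyl group would make C3 the site that accepts electron density, though in a vinyl sulfone that site is the far carbon, here C9. It mistook the terminal nitrogen N6 for the nucleophilic end, which in an azide is the substituted nitrogen, here N2, and it expected N6 to reach for C9. N6-C9 should be the shorter of the two bonds at the transition state. N2-C3 should be the longer one, since N2 would have to approach a carbon flanked by methyl and sulfonyl. The forecaster judged both partners to be electron-poor, and it reasoned that this would weaken the match of their frontier orbitals. That mismatch and the substitution at C3 were expected to push the barrier up. The forecaster assumed a van der Waals complex as the starting point, and it guessed the height of the barrier from all of this. Both bonds should still be long at the transition state, and the ring should still be open. The forecaster concluded that the transition state would be central.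

Time for the calculation, starting with the lengths, one bond at a time. The optimised structure has N2-C3 measuring 2.18 Å at the transition state; the forecast of 2.40 Å for N2-C3 turned out 0.22 Å too long. The new bond at the methylene end comes out with N6-C9 measuring 1.98 Å. The forecast of 2.12 Å for N6-C9 turned out 0.14 Å too long, which counts as a hit. For scale, the finished ring has N2-C3 measuring 1.46 Å at the product end of the path and N6-C9 measuring 1.47 Å.

Lengths alone leave the bonding open, so on to bond orders. Charges are IAO charges and bond orders are Wiberg bond orders in the IAO basis, at B3LYP-D3(BJ)/def2-SVP. The two new bonds show a bond order of 0.32 for N2-C3 at the transition state and a bond order of 0.46 for N6-C9. The bonds inherited from the partners show a bond order of 1.39 for N2-N5, a bond order of 2.06 for N5-N6 and a bond order of 1.46 for C3-C9. How far have the new bonds come? N2-C3 has covered 32% of the way to its product bond order, and N6-C9 has covered 46% of the way to its product bond order. The two forming bonds have made 39% of their change in bond order on average, and the structure has a synchronicity of 0.83 at the transition state. On where the saddle point sits along the path, the blind forecast that the transition state would be central does not hold: the saddle point is early.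

Last come the energies. Unless something else is named, an energy here is an electronic energy at ωB97M-V/def2-TZVP on geometries from B3LYP-D3(BJ)/def2-SVP in the gas phase and a barrier is counted from the complex of the two partners. The whole step carries a reaction energy that comes to -18.9 kcal/mol in electronic energy between the minima at the two ends of the path at ωB97M-V/def2-TZVP//B3LYP-D3(BJ)/def2-SVP in the gas phase. Now the climb itself, across the methods. With the saddle point and the minima on both sides kept as optimised at B3LYP-D3(BJ)/def2-SVP, the barrier in electronic energy above the complex of the two partners in the gas phase comes to 20.5 kcal/mol at B3LYP-D3(BJ)/def2-SVP, 25.0 kcal/mol at M06-2X/6-311+G(d,p), 23.4 kcal/mol at M06-2X/6-31G(d), 23.8 kcal/mol at ωB97X-D/def2-SVP and 24.7 kcal/mol at ωB97M-V/def2-TZVP. The blind forecast of 24.0 kcal/mol for the barrier in electronic energy above the complex of the two partners at ωB97M-V/def2-TZVP//B3LYP-D3(BJ)/def2-SVP in the gas phase turned out 0.7 kcal/mol too low, which counts as a hit.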